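Look at what sits on the reacting atoms in `Br[c:5]1[cH:4][cH:7]o[cH:1]1.O=C/[CH:8]=[CH:2]/c1ccco1>>O=C[C@H:8]1[C@H:7]2O[C@H:1]([C:5](Br)=[CH:4]2)[C@@H:2]1c1ccco1`. You will see a formyl group on C8 and a furyl ring on C2. In the bromofuran, C1 and C7 are the two ring carbons bonded to the oxygen, and bromine sits on C5, which is bonded to C1 and C4.

As drawn, from left to right, this step is a Diels-Alder reaction.

Which bonds change as drawn? C7-C8 forms and C1-C2 forms. C8-C2 drops to a single bond, C7-C4 drops to a single bond, C5-C1 drops to a single bond, and C4-C5 rises to a double bond. The transition state here has a ring of six atoms and is exo, with the formyl group s-cis to the reacting C8-C2 double bond.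

What would you expect from these structures alone? The forecaster reasoned that the aldehyde group would pull electron density out of the double bond and lower its empty orbital. That would let a reluctant diene react at all. Bromine on C5 was expected to dampen the diene's donation and raise the climb slightly. For the overall energy, the forecaster argued that two sigma bonds gained at the expense of two pi bonds would be set against the lost delocalization of the furan ring and two lost conjugations. It concluded that the step should still run downhill.

So how high is the climb? The setting, unless another is named: electronic energy, ωB97M-V/def2-TZVP//B3LYP-D3(BJ)/def2-SVP, the gas phase, with a barrier measured from the separated molecules. The calculation gives a barrier of 19.9 kcal/mol above the separated molecules, in electronic energy at ωB97M-V/def2-TZVP//B3LYP-D3(BJ)/def2-SVP in the gas phase. Concerning this climb, the blind forecast of 22.0 kcal/mol for the barrier in electronic energy above the separated molecules at ωB97M-V/def2-TZVP//B3LYP-D3(BJ)/def2-SVP in the gas phase came out 2.1 kcal/mol too high.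

Is that the one number you can quote? Hold the structures fixed and change the method. One set of structures, the saddle point and the minima on both sides as optimised at B3LYP-D3(BJ)/def2-SVP, gives a barrier in electronic energy above the separated molecules in the gas phase of 18.1 kcal/mol at B3LYP-D3(BJ)/def2-SVP, 22.9 kcal/mol at B3LYP-D3(BJ)/def2-TZVP, 18.6 kcal/mol at ωB97X-D/def2-SVP and 19.9 kcal/mol at ωB97M-V/def2-TZVP. Measured against the geometry's own method, from B3LYP-D3(BJ)/def2-SVP to B3LYP-D3(BJ)/def2-TZVP//B3LYP-D3(BJ)/def2-SVP the barrier, counted from the separated molecules, rises by 4.8 kcal/mol; both barriers are in electronic energy in the gas phase. And the other change of method? From B3LYP-D3(BJ)/def2-SVP to ωB97X-D/def2-SVP//B3LYP-D3(BJ)/def2-SVP the barrier, counted from the separated molecules, moves by 0.5 kcal/mol: the two values count as about the same; both barriers are in electronic energy in the gas phase.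

Where does the step lead? The path comes with a reaction energy that comes to 2.8 kcal/mol between the minima at the two ends of the path, in electronic energy at B3LYP-D3(BJ)/def2-SVP in the gas phase. It also comes with a reaction energy that comes to -5.9 kcal/mol between the minima at the two ends of the path, in electronic energy at ωB97M-V/def2-TZVP//B3LYP-D3(BJ)/def2-SVP in the gas phase. The step carries a reaction energy that comes to -10.2 kcal/mol between the separate, relaxed molecules of the two sides, in electronic energy at ωB97M-V/def2-TZVP//B3LYP-D3(BJ)/def2-SVP in the gas phase. The blind forecast of -13.0 kcal/mol for the reaction energy in electronic energy between the separate, relaxed molecules of the two sides at ωB97M-V/def2-TZVP//B3LYP-D3(BJ)/def2-SVP in the gas phase came out 2.8 kcal/mol too low.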